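Let us begin with the bonds to be made and broken, and read them off the drawing: `C[Si](C)(C)[C:7](/[CH:10]=[CH:4]\[CH:9]=[CH:3]/[CH:6]=[CH2:11])=[CH2:8]>>C[Si](C)(C)/[C:7]1=[CH:10]/[CH:4]=[CH:9]\[CH:3]=[CH:6]/[CH2:11][CH2:8]1`. The two methylene ends of the chain, C11 and C8, are joined, so C11-C8 forms and an eight-membered ring closes. That is the one new bond on the board, and nothing is drawn as broken outright. The rest is a reshuffling along the chain. C7-C8 and C11-C6 drop to single bonds, and C3-C9 and C4-C10 drop to single bonds as well. C10-C7, C9-C4 and C6-C3 rise to double bonds. The trimethylsilyl group stays on C7, and in the ring that carbon carries it on the double bond to C10.

The step drawn here, read from left to right, is an 8 pi electrocyclic ring closure of an octatetraene. The barrier is counted from the lowest conformer of the tetraene; the reactant end of the computed path is a coiled form of the chain that lies above that conformer, so a height counted from that end is smaller and is not the barrier of the reaction.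

We now have a chain and a ring on the board, and we can ask how high the saddle point between them stands. We take that saddle point and the minima on both sides as optimised at B3LYP-D3(BJ)/def2-SVP in gas phase. What follows is electronic energy at B3LYP-D3(BJ)/def2-SVP in the gas phase, with each barrier counted from the reactant at its lowest located minimum, wherever nothing else is named. How high is the climb at the level of the geometries themselves? The calculation finds a barrier that comes to 9.2 kcal/mol in electronic energy above the reactant at its lowest located minimum at B3LYP-D3(BJ)/def2-SVP in the gas phase. And what separates the two ends of the step? Here we have a -15.1 kcal/mol reaction energy in electronic energy between the reactant and the product, each at its lowest located minimum at B3LYP-D3(BJ)/def2-SVP in the gas phase.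

Now we keep those structures and put a different question: how much do these heights depend on the level we apply to them? The next one is B3LYP/6-31G(d). With it we arrive at a barrier that comes to 13.5 kcal/mol in electronic energy above the reactant at its lowest located minimum at B3LYP/6-31G(d)//B3LYP-D3(BJ)/def2-SVP in the gas phase. For the ends of the step, the same level has a -11.2 kcal/mol reaction energy in electronic energy between the reactant and the product, each at its lowest located minimum at B3LYP/6-31G(d)//B3LYP-D3(BJ)/def2-SVP in the gas phase. Set against the level of the geometries, in electronic energy in the gas phase, the change from B3LYP-D3(BJ)/def2-SVP to B3LYP/6-31G(d)//B3LYP-D3(BJ)/def2-SVP raises the barrier, counted from the reactant at its lowest located minimum, by 4.3 kcal/mol.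

The remaining one is ωB97X-D/def2-SVP. Here the calculation has a barrier that comes to 11.9 kcal/mol in electronic energy above the reactant at its lowest located minimum at ωB97X-D/def2-SVP//B3LYP-D3(BJ)/def2-SVP in the gas phase. The ends of the step then stand at a -20.2 kcal/mol reaction energy in electronic energy between the reactant and the product, each at its lowest located minimum at ωB97X-D/def2-SVP//B3LYP-D3(BJ)/def2-SVP in the gas phase. Once more against the level of the geometries, in electronic energy in the gas phase, the change from B3LYP-D3(BJ)/def2-SVP to ωB97X-D/def2-SVP//B3LYP-D3(BJ)/def2-SVP raises the barrier, counted from the reactant at its lowest located minimum, by 2.7 kcal/mol.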